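The case under discussion is drawn as `C[BH-:8](C)[N+:6](c1ccoc1)=[C:5](C)C>>C[B:8](C)[N:6](c1ccoc1)[CH:5](C)C`. On the left, boron B8 carries two methyl groups and H8, and it bears the formal negative charge. Its neighbour N6 bears the formal positive charge, carries a furan ring through a ring carbon one atom removed from the oxygen, and is double-bonded to C5. C5 carries two methyl groups and, as drawn, no hydrogen. On the right, the former H8 stands on C5, and neither B8 nor N6 carries a formal charge. In the drawing, B8-H8 breaks, H8-C5 forms, and C5-N6 drops to a single bond. The step drawn here, read from left to right, is a hydride shift from boron to carbon in the Lewis adduct of a borane and an imine. The step starts from the Lewis adduct of the borane and the imine, and the B-N bond stays; the saddle point and the path are computed here for that adduct alone, in the gas phase.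

Two questions open from here. How high does the saddle point between these two minima stand? And how does the quoted figure depend on what is meant by the barrier?

The setting, unless another is named: electronic energy, ωB97M-V/def2-TZVP//B3LYP-D3(BJ)/def2-SVP, the gas phase, with a barrier measured from the reactant at its lowest located minimum. For the saddle point of this step, the calculation gives a barrier of 25.4 kcal/mol in electronic energy above the reactant at its lowest located minimum at ωB97M-V/def2-TZVP//B3LYP-D3(BJ)/def2-SVP in the gas phase. The first term to consider is zero-point energy, which brings a barrier of 24.4 kcal/mol in electronic energy with zero-point energy above the reactant at its lowest located minimum at ωB97M-V/def2-TZVP//B3LYP-D3(BJ)/def2-SVP in the gas phase.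

Enthalpy stands next in the sequence. The enthalpy of activation is the enthalpy difference between the saddle point and the reactant, with zero-point and thermal terms included beside the electronic energy. Quoted that way, the step has a barrier of 23.9 kcal/mol in enthalpy above the reactant at its lowest located minimum at ωB97M-V/def2-TZVP//B3LYP-D3(BJ)/def2-SVP in the gas phase. At B3LYP-D3(BJ)/def2-SVP in the gas phase, enthalpy in place of electronic energy lowers the barrier, counted from the reactant at its lowest located minimum, by 1.5 kcal/mol.

Free energy then comes in several versions. With harmonic vibrations, the calculation arrives at a barrier of 25.4 kcal/mol in free energy (harmonic, 1 atm) above the reactant at its lowest located minimum at ωB97M-V/def2-TZVP//B3LYP-D3(BJ)/def2-SVP in the gas phase. A switch of standard state brings a barrier of 25.4 kcal/mol in free energy (harmonic, 1 M) above the reactant at its lowest located minimum at ωB97M-V/def2-TZVP//B3LYP-D3(BJ)/def2-SVP in the gas phase. The low modes can also receive their own treatment, which leads to a barrier of 25.0 kcal/mol in free energy (low modes after Grimme, 1 atm) above the reactant at its lowest located minimum at ωB97M-V/def2-TZVP//B3LYP-D3(BJ)/def2-SVP in the gas phase. Its counterpart in the other standard state is a barrier of 25.0 kcal/mol in free energy (low modes after Grimme, 1 M) above the reactant at its lowest located minimum at ωB97M-V/def2-TZVP//B3LYP-D3(BJ)/def2-SVP in the gas phase.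

A second line of variation keeps the structures and exchanges the method behind the energy. With the saddle point and the minima on both sides kept as optimised at B3LYP-D3(BJ)/def2-SVP, the barrier in electronic energy above the reactant at its lowest located minimum in the gas phase comes to 24.2 kcal/mol at B3LYP-D3(BJ)/def2-SVP, 23.3 kcal/mol at PBE0-D3(BJ)/def2-TZVP, 25.6 kcal/mol at ωB97X-D/6-311+G(d,p) and 25.4 kcal/mol at ωB97M-V/def2-TZVP. Going from B3LYP-D3(BJ)/def2-SVP to PBE0-D3(BJ)/def2-TZVP//B3LYP-D3(BJ)/def2-SVP, in electronic energy in the gas phase, moves the barrier, counted from the reactant at its lowest located minimum, by 0.9 kcal/mol: the two values count as about the same. Going from B3LYP-D3(BJ)/def2-SVP to ωB97X-D/6-311+G(d,p)//B3LYP-D3(BJ)/def2-SVP, in electronic energy in the gas phase, raises the barrier, counted from the reactant at its lowest located minimum, by 1.4 kcal/mol.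

What remains is where the step leads. The step shows a reaction energy of -32.5 kcal/mol in electronic energy between the minima at the two ends of the path at B3LYP-D3(BJ)/def2-SVP in the gas phase. It also shows a reaction energy of -32.8 kcal/mol in electronic energy between the minima at the two ends of the path at ωB97M-V/def2-TZVP//B3LYP-D3(BJ)/def2-SVP in the gas phase.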